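`c1c(ccc(F)c1)[S:4](=O)(=O)[NH:2][C@H:6]1[CH2:7][N:5](S(C(C)C)(=O)=O)[CH2:8][CH2:3][CH2:1]1`

The part that moves is the ring running C8-C3-C1-C6-C7-N5, closed by the bond from N5 back to C8, in this molecule: `c1c(ccc(F)c1)[S:4](=O)(=O)[NH:2][C@H:6]1[CH2:7][N:5](S(C(C)C)(=O)=O)[CH2:8][CH2:3][CH2:1]1`. What happens here is a piperidine ring passing out of its chair. The ring nitrogen N5 carries an isopropyl sulfonyl group, and C6 carries N2, which holds a sulfonyl group bearing a fluorophenyl ring. OrbMol v2 (a neural network potential) provided structures and energies. N2 on C6 is axial in the starting chair. A chair with an axial group need not be the lower of the ring's two chairs. The group joined through C6-N2 turns as well.

The forecaster began from the parent ring and its usual cost of leaving the chair, then adjusted for the groups present. The sulfonyl group on N5 pulled hard on the nitrogen, and the forecaster took that atom to be flattened and soft, which eased torsions around C7 and C8 and made both the crest and the twist-boat somewhat cheaper. The group on C6 was judged to act in opposing ways, and its contact with the axial hydrogen on C3 across the ring was a strain that the twist-boat relieved, pulling the end down. Against that, the hydrogen on N2 could reach a sulfonyl oxygen on the group at N5 across C7, and this internal hydrogen bond steadied the start and had to stretch on the way to the crest, pushing the barrier up. The forecaster thought the twist-boat might win part of this bond back, with the flexible sulfonyl groups rotating to follow. The isopropyl and fluorophenyl groups seemed too remote to add more than small dispersion effects. In sum the barrier was held near the parent value, and the end was placed a little below the parent's twist-boat, with relieved axial strain offsetting part of the usual penalty.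

Here is what the calculation found. From the chair the ring moves to a twist-boat. The potential stands in for ωB97M-V with def2-TZVPD. The ring's puckering amplitude is 0.57 Å in the chair, 0.56 Å in the transition structure and 0.76 Å in the twist-boat. The sum of the three bond angles at N5 is about 355° in the chair, 360° at the saddle point and about 360° in the twist-boat. Gas-phase electronic energy is meant, measured from the first minimum, if nothing else is said. The crossing costs a barrier of 12.6 kcal/mol in electronic energy. One initial conformer lies behind the barrier. The same step takes 13.5 kcal/mol as the free energy of activation at 298 K (Grimme's treatment of low modes). The end lies 7.0 kcal/mol above the start in electronic energy. The free energy of the step at 298 K comes to 7.3 kcal/mol. The twist-boat then faces a barrier of 5.6 kcal/mol in electronic energy for the way back. For the barrier in electronic energy the forecast came to 10.0 kcal/mol, 2.6 kcal/mol too low. On end minus start in electronic energy the forecaster said 4.2 kcal/mol, which is 2.8 kcal/mol too low. This is the first leg of a ring inversion; the way on to the other chair was not computed.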